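How far can the median of a class stand in for one of its members? I take one case and walk it through.

The reactant is `C=C[N+:9](O)([O-:4])[C:5](N)=O`. N9 carries a formal positive charge and four substituents: a vinyl group, a hydroxyl group, the negatively charged O4 and the carbamoyl carbon C5. C5 holds an amino group and a doubly bonded oxygen of its own. The product is `C=C[N:9](O)[O:4][C:5](N)=O`. There N9 is neutral, and O4 sits between N9 and C5. I read off the changes. C5-O4 forms. N9-C5 breaks. C5 moves from N9 to the neighbouring O4, and the formal charges vanish. The three reacting atoms N9, O4 and C5 make a ring of three atoms at the transition state.

Now I need the group of reactions to lean on. What do the members share?

What makes these reactions one class: C5-O4 forms, N9-C5 breaks, and N9-O4 changes its bond order; one reactant molecule; the RGD1 data set, computed anew at B3LYP-D3(BJ)/def2-SVP. Nothing else is shared by rule. The numbers of the class are counted over the 47 reactions of this class from the RGD1 data set that we have computed anew, each with a path of our own that joins its two ends.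

Before I use a number, I fix the convention: unless something else is named, an energy here is an electronic energy at ωB97M-V/def2-TZVP on geometries from B3LYP-D3(BJ)/def2-SVP in the gas phase, and a barrier is counted from the minimum at the reactant end of the path.

How close does such a card come for its own members? Tested on itself, the card shows a mean absolute error of 8.0 kcal/mol for the card's own estimate of the barrier in electronic energy (the median of the other members), each member left out in turn. A second count goes with it: for 15% of the members the left-out estimate lies within two kcal/mol of the calculated barrier. I keep both in mind and go on.

Where does the anchor lie? The card has a median barrier of the class of 27.2 kcal/mol in electronic energy above the minimum at the reactant end of the path. The spread around it runs from a 10th-percentile barrier of the class of 18.2 kcal/mol to a 90th-percentile barrier of the class of 35.3 kcal/mol. The median is a median, and it is not this reaction's barrier.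

What does the card say for my case, and how far off is it? Here the class card's estimate of 27.5 kcal/mol for the barrier in electronic energy above the minimum at the reactant end of the path at ωB97M-V/def2-TZVP//B3LYP-D3(BJ)/def2-SVP in the gas phase, made without this reaction, came out 12.1 kcal/mol too high.

This reaction's own saddle point yields a barrier of 15.4 kcal/mol in electronic energy above the minimum at the reactant end of the path at ωB97M-V/def2-TZVP//B3LYP-D3(BJ)/def2-SVP in the gas phase. Across the whole step the calculation finds a reaction energy of -23.0 kcal/mol in electronic energy between the minima at the two ends of the path at ωB97M-V/def2-TZVP//B3LYP-D3(BJ)/def2-SVP in the gas phase. As for where the saddle point lies on the path, this is an early transition state.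

The lengths remain. What do the transition states of the class show for the breaking bond? They have a median N9-C5 length of 1.59 Å at the transition states of the class and a 90th-percentile N9-C5 length of 1.99 Å. For the forming bond of my case, the class card's estimate of 1.71 Å for C5-O4 at the transition state, made without this reaction, came out 0.03 Å too long. For the breaking bond, the class card's estimate of 1.59 Å for N9-C5 at the transition state, made without this reaction, came out 0.05 Å too long. The optimised saddle point itself has lengths of 1.68 Å for C5-O4 and 1.54 Å for N9-C5 at the transition state.

Which of the two bonds has come further there? One convention is needed for that: bond orders are Wiberg bond orders in the IAO basis, at B3LYP-D3(BJ)/def2-SVP. On that measure, at the transition state, C5-O4 is further along than N9-C5.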